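`[F:2][C:3][F:9].CC(C)(C(=O)C(F)(F)F)[C:5]#[CH:7]>>CC(C)(C(=O)C(F)(F)F)[C:5]1=[CH:7][C:3]1([F:2])[F:9]`

`[F:2][C:3][F:9].CC(C)(c1ccccc1)[C:5]#[CH:7]>>CC(C)(c1ccccc1)[C:5]1=[CH:7][C:3]1([F:2])[F:9]`

Taken from left to right as drawn, each of the two reactions is an addition of a singlet carbene to an alkyne (a cyclopropene forms).

Both reactions start from the same carbene, in which C3 carries the two fluorine atoms F2 and F9 and nothing else, and both use a terminal alkyne whose triple bond joins C5 to C7. C7 bears a hydrogen atom, and C5 bears a saturated carbon with two methyl groups. That carbon carries one further substituent, the one group that is changed: the trifluoroacetyl member has a trifluoroacetyl group, attached through its carbonyl carbon, and the phenyl member has a phenyl group, attached through a ring carbon. The right-hand side of each reaction is a single molecule with a three-membered ring of C3, C5 and C7. It has two bonds that the left-hand side lacks, the new bonds C3-C7 and C3-C5. C7-C5 is drawn as a triple bond on the left and as a double bond within the ring on the right. No bond between labelled atoms is gone. The changed group sits further off from the atoms whose bonds change: it stands on none of C3, C5 and C7, but on the carbon next to C5, on both sides of each reaction.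

Both reaction energies are defined alike: the difference between the separate, relaxed molecules of the two sides, with the left-hand side subtracted; reactants and products keep the structures optimised at B3LYP-D3(BJ)/def2-SVP, where their harmonic frequencies are computed as well; lower means further towards the negative; at 1.0 kcal/mol or less apart, two reaction energies are too close to call; the level B3LYP-D3(BJ)/def2-SVP and the gas phase are common to the four reaction energies; zero-point correction means adding, for each molecule, the energy that its harmonic vibrations keep at absolute zero.

The trifluoroacetyl member's reaction energy in electronic energy amounts to -57.3 kcal/mol, the phenyl member's to -58.6 kcal/mol; the phenyl member's reaction energy is the lower of the two, by 1.3 kcal/mol.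

In the zero-point-corrected energy, -53.5 kcal/mol is computed as the reaction energy of the trifluoroacetyl member, -54.7 kcal/mol as that of the phenyl member; the two differ by 1.2 kcal/mol, with the phenyl member the lower.

Subtracting the trifluoroacetyl member's reaction energy from the phenyl member's gives the energy of a formal exchange: the phenyl member's reaction forwards, the trifluoroacetyl member's backwards.

On going from electronic energy to the zero-point-corrected energy the reaction energy of the trifluoroacetyl member shifts by +3.8 kcal/mol, the one of the phenyl member by +3.9 kcal/mol; the difference between the two changes by 0.1 kcal/mol, from -1.3 kcal/mol to -1.2 kcal/mol.

In this class, where 249 pairs of 147 reactions are counted, a pair's difference changes by a median of 0.1 kcal/mol, against 3.7 kcal/mol for a reaction energy alone, both as sizes; in eight pairs out of ten the change is 0.2 kcal/mol or less; a lower member can be named in electronic energy in 101 pairs: in the zero-point-corrected energy the same member is lower in 96, the other in none, and the call is too close in 5; this pair is one of the pairs counted for the class.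

Looking ahead to the next pair of this class, the difference in electronic energy is kept as the estimate in the zero-point-corrected energy, with 0.2 kcal/mol either way covering eight cases out of ten; in 96 of the 101 ranked pairs the lower member stays the same; one reaction energy alone shifts by 3.7 kcal/mol in the median, at least double the 0.1 kcal/mol of a difference; agreement between the two settings is counted; the accuracy of the harmonic treatment is a separate matter.

Held against that rule, this pair's difference changes by 0.1 kcal/mol, within the rule's 0.2 kcal/mol; the ranking is the same both times: the phenyl member lies lower in electronic energy and in the zero-point-corrected energy.

How often such an estimate holds was counted on some computed cases of the class; for further cases it may hold less often.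

The electronic reaction energies are better taken from ωB97M-V/def2-TZVP, which on the same geometries gives -50.2 kcal/mol for the trifluoroacetyl member and -51.0 kcal/mol for the phenyl member.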